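The forecaster had the two drawn molecules, the list of bonds that change, and the method to be used. It had no geometry, no energy and no bond order. What the drawings show is this: partner A is `C[CH:3]=O`, which bears C3 and H3, and partner B is `N[CH:2]=[O:9]`, which bears C2 and O9. The whole step is `C[CH:3]=O.N[CH:2]=[O:9]>>C[C:3](=O)[O:9][CH2:2]N`. The aldehyde hydrogen H3 leaves C3 and ends up on C2, and the amide oxygen O9 becomes attached to C3. In bond terms, C3-H3 breaks, H3-C2 forms and C3-O9 forms. The product `C[C:3](=O)[O:9][CH2:2]N` is an ester of acetic acid whose alcohol carbon carries the amino group. The reacting atoms C3, H3, C2 and O9 close a ring of four atoms at the transition state.

From that ring the forecaster reasoned toward the barrier. It pictured the hydrogen moving as a hydride across a tight four-centre arrangement, with no metal or base to carry it. The forecaster thought that orbital overlap in such a ring would be poor and that the charges developing on O9 and C3 would find no outside help in the gas phase. Such a transfer was expected to be costly. On the substituents, the forecaster judged the methyl-bearing C3 a fair hydride source. It reasoned that the amino group would make C2 a reluctant acceptor and would make O9 the better nucleophile. These two effects were expected to cancel roughly, so the forecaster assumed a barrier in the usual range for thermal transfers of this kind.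

For the geometry, the forecaster pictured H3 bridging the two carbons, with H3-C2 expected to be somewhat stretched beyond a normal bond from carbon to hydrogen. The contact C3-O9 was expected to be still long and only partly made. The forecaster thought bond making and bond breaking would be in balance and the reaction close to thermoneutral, so the transition state should be central.

Now the computed saddle point, starting with the hydrogen in flight. The optimised structure has H3-C2 measuring 1.50 Å at the transition state; the forecast of 1.35 Å for H3-C2 was 0.15 Å too short, which counts as a hit. On the side that H3 is leaving, the same structure shows C3-H3 measuring 1.38 Å, against C3-H3 measuring 1.12 Å at the reactant end of the path. The motion over the top is characterised by a single imaginary frequency of 1133i cm-1, and within that mode H3-C2 makes up 52% of the stretching of the three forming and breaking bonds in the imaginary mode, while C3-H3 makes up 45% of the stretching of the three forming and breaking bonds in the imaginary mode. As for the sequence of these two, along the path C3-H3 and H3-C2 change together.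

Next the oxygen. At the saddle point the calculation finds C3-O9 measuring 1.66 Å at the transition state. On that distance, the forecast of 1.90 Å for C3-O9 was 0.24 Å too long.

How far have the bonds come? A word on definitions is needed here: charges are IAO charges and bond orders are Wiberg bond orders in the IAO basis, at B3LYP-D3(BJ)/def2-SVP. Bond by bond, H3-C2 stands at 38% of its change in bond order at the transition state, C3-O9 stands at 49% of its change in bond order and C3-H3 stands at 51% of its change in bond order. Over the whole set, on average the three forming and breaking bonds stand at 46% of their change in bond order. The blind forecast that the transition state would be central holds: this is a central transition state.

What does it cost to bend each molecule into this shape? The convention comes before any energy: energies are given in electronic energy at ωB97M-V/def2-TZVP//B3LYP-D3(BJ)/def2-SVP in the gas phase, unless something else is named, and a barrier is counted from the complex of the two partners. Splitting the saddle point into its two fragments shows that the electronic distortion energy of partner A at B3LYP-D3(BJ)/def2-SVP in the gas phase, 29.9 kcal/mol, is larger than that of partner B, 16.5 kcal/mol. What the bent fragments feel from each other is a slightly repulsive electronic interaction energy of 1.0 kcal/mol between the two distorted partners at the transition state at B3LYP-D3(BJ)/def2-SVP in the gas phase. From end to end the step has a reaction energy in electronic energy between the minima at the two ends of the path at ωB97M-V/def2-TZVP//B3LYP-D3(BJ)/def2-SVP in the gas phase that comes to -6.4 kcal/mol. At this level, that is further downhill than the forecaster's guess of a reaction close to thermoneutral. The climb itself comes out as a barrier in electronic energy above the complex of the two partners at ωB97M-V/def2-TZVP//B3LYP-D3(BJ)/def2-SVP in the gas phase that comes to 56.8 kcal/mol. Set against this, the blind forecast of 45.0 kcal/mol for the barrier in electronic energy above the complex of the two partners at ωB97M-V/def2-TZVP//B3LYP-D3(BJ)/def2-SVP in the gas phase was 11.8 kcal/mol too low.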